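`C[Si](C)(C)C[C:4](=O)[O:8]/[CH:6]=[CH:1]\[CH:5]=[N:9]\C`

The bonds at stake are N9-C4 and O8-C4, in the reaction `C[Si](C)(C)C[C:4](=O)[O:8]/[CH:6]=[CH:1]\[CH:5]=[N:9]\C>>C[Si](C)(C)C[C:4](=O)[N:9](C)/[CH:5]=[CH:1]\[CH:6]=[O:8]`. N9-C4 forms and O8-C4 breaks, and C4 passes from O8 to N9 with its group still on it. Along the chain between O8 and N9, N9-C5 drops to a single bond, C5-C1 rises to a double bond, C1-C6 drops to a single bond and C6-O8 rises to a double bond. A second reactant, `C/[N:9]=[CH:5]/[CH:1]=[CH:6]\[O:8][C:4](=O)C1CCCC1`, carries the same chain and differs in one place: a cyclopentyl group stands on C4, where `C/N=C/C=C\OC(=O)C[Si](C)(C)C` carries a (trimethylsilyl)methyl group. The changed group sits directly on an atom that gains one bond and loses another.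

What has to be known? Does a change on C4 reach the barrier at all, and by how much? Does it shift N9-C4, O8-C4 or the charges on the reacting atoms at the transition state? Does it touch the point where the step ends?

Any energy needs its terms stated: unless something else is named, an energy here is an electronic energy at ωB97M-V/def2-TZVP on geometries from B3LYP-D3(BJ)/def2-SVP in the gas phase, and a barrier is counted from the reactant at its lowest located minimum. In the calculation, from the (trimethylsilyl)methyl member to the cyclopentyl member the barrier in electronic energy above the reactant at its lowest located minimum at ωB97M-V/def2-TZVP//B3LYP-D3(BJ)/def2-SVP in the gas phase goes down by 2.3 kcal/mol, from 16.7 kcal/mol to 14.4 kcal/mol.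

What does each transition state look like? The group stands on C4. The bonds to ask about are N9-C4, then O8-C4, and with them the charges on N9, O8 and C4. Bond orders are Wiberg bond orders in the IAO basis and charges are IAO charges, at B3LYP-D3(BJ)/def2-SVP. Side by side, the two members are about the same in the N9-C4 distance, the O8-C4 distance, the charge on N9, the charge on O8 and the charge on C4, all at the transition state.

And where does the saddle point lie along the path? The transition state is early in both members.

Where does the step end, and does the group on C4 alter that? The reaction energy in electronic energy between the separate, relaxed molecules of the two sides at ωB97M-V/def2-TZVP//B3LYP-D3(BJ)/def2-SVP in the gas phase for the (trimethylsilyl)methyl member, -3.3 kcal/mol, and that for the cyclopentyl member, -4.2 kcal/mol, are about the same.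

One check remains: does the same ordering of the two members appear with the method that supplied the geometries? The barrier in electronic energy above the reactant at its lowest located minimum at B3LYP-D3(BJ)/def2-SVP in the gas phase for the cyclopentyl member, 11.8 kcal/mol, is lower than that for the (trimethylsilyl)methyl member, 13.7 kcal/mol.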